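Start with the diazo ester `C=C[C:7](C(=O)OC)=[N+:1]=[N-:9]`. Its carbon C7 carries a vinyl group and a methyl ester, and it is joined to N1, which is joined to the end nitrogen N9. This half is the same in all five members. The other partner is a terminal alkyne, here `c1coc(C[C:5]#[CH:2])n1`: C2 bears the hydrogen, and C5 bears a methylene group. That methylene carries the part that varies, so the varied group never touches a reacting atom.

The oxazol-2-yl case as drawn is `C=C[C:7](C(=O)OC)=[N+:1]=[N-:9].c1coc(C[C:5]#[CH:2])n1>>C=C[C@@:7]1(C(=O)OC)[N:1]=[N:9][CH:2]=[C:5]1Cc1ncco1`. Two bonds form, C7-C5 and N9-C2. C7-N1 drops to a single bond. C5-C2 is drawn triple in the alkyne and double in the product, and C7 ends up as a ring carbon holding both the vinyl group and the ester. At the transition state the reacting atoms form a ring of five atoms, in every member.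

Now sort the partners by what hangs on that methylene. Two carry a ring joined through carbon: the oxazol-2-yl partner above and the 3-furyl partner `C#CCc1ccoc1`. Two have an oxygen straight on the methylene: the ethoxy partner `C#CCOCC` and the methoxycarbonyloxy partner `C#CCOC(=O)OC`, where that oxygen belongs to a group with its own carbonyl. In the methoxymethyl partner `C#CCCOC`, a second methylene stands between the first one and the oxygen.

A chemist choosing among these partners has plain questions. How high is the barrier for each? Does any other quantity change along with it? And how far have the two new bonds come when the top of the climb is reached?

Take the climb. Unless something else is named, an energy here is an electronic energy at ωB97M-V/def2-TZVP on geometries from B3LYP-D3(BJ)/def2-SVP in the gas phase and a barrier is counted from the separated molecules. Start with the two ring partners: the barrier in electronic energy above the separated molecules at ωB97M-V/def2-TZVP//B3LYP-D3(BJ)/def2-SVP in the gas phase for the 3-furyl member, 20.2 kcal/mol, is higher than that for the oxazol-2-yl member, 18.8 kcal/mol. Next come the two plain ether chains, side by side: the barrier in electronic energy above the separated molecules at ωB97M-V/def2-TZVP//B3LYP-D3(BJ)/def2-SVP in the gas phase for the methoxymethyl member, 21.2 kcal/mol, is higher than that for the ethoxy member, 20.0 kcal/mol. That leaves the chain with the carbonyl group, and here the lowest barrier in electronic energy above the separated molecules at ωB97M-V/def2-TZVP//B3LYP-D3(BJ)/def2-SVP in the gas phase in the series is 17.0 kcal/mol, for the methoxycarbonyloxy member. Across the five partners the calculation finds a range of 4.2 kcal/mol between the lowest and the highest value of the barrier in electronic energy above the separated molecules at ωB97M-V/def2-TZVP//B3LYP-D3(BJ)/def2-SVP in the gas phase in the series.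

Does the reaction energy change along with the barrier? Back to the ring partners, where the calculation has a reaction energy for the oxazol-2-yl member of -44.5 kcal/mol in electronic energy between the separate, relaxed molecules of the two sides at ωB97M-V/def2-TZVP//B3LYP-D3(BJ)/def2-SVP in the gas phase. Beside it stands a reaction energy for the 3-furyl member of -44.7 kcal/mol in electronic energy between the separate, relaxed molecules of the two sides at ωB97M-V/def2-TZVP//B3LYP-D3(BJ)/def2-SVP in the gas phase. The ether chains come in with a reaction energy for the ethoxy member of -44.1 kcal/mol in electronic energy between the separate, relaxed molecules of the two sides at ωB97M-V/def2-TZVP//B3LYP-D3(BJ)/def2-SVP in the gas phase. Then there is a reaction energy for the methoxymethyl member of -43.5 kcal/mol in electronic energy between the separate, relaxed molecules of the two sides at ωB97M-V/def2-TZVP//B3LYP-D3(BJ)/def2-SVP in the gas phase. The chain with the carbonyl group gives a reaction energy for the methoxycarbonyloxy member of -46.6 kcal/mol in electronic energy between the separate, relaxed molecules of the two sides at ωB97M-V/def2-TZVP//B3LYP-D3(BJ)/def2-SVP in the gas phase.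

Now look at the top of the climb itself. By bond order is meant the Wiberg bond order in the IAO basis, at B3LYP-D3(BJ)/def2-SVP. Where on the path does it lie? The transition state is early in all five members.

What do the two new bonds measure at that point? For the ring partners the optimised structures have 2.31 Å for C7-C5 and 2.11 Å for N9-C2 at the transition state of the oxazol-2-yl member, and 2.33 Å for C7-C5 and 2.09 Å for N9-C2 at the transition state of the 3-furyl member. The ether chains show 2.32 Å for C7-C5 and 2.10 Å for N9-C2 at the transition state of the ethoxy member, and 2.33 Å for C7-C5 and 2.09 Å for N9-C2 at the transition state of the methoxymethyl member. The chain with the carbonyl group shows 2.31 Å for C7-C5 and 2.10 Å for N9-C2 at the transition state of the methoxycarbonyloxy member.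

How far has each new bond come? Take the methoxymethyl partner as one case: C7-C5 has made 27% of its change in bond order at the transition state of the methoxymethyl member, and N9-C2 has made 33% of its change in bond order. The same question can be put to the oxazol-2-yl partner: N9-C2 and C7-C5 are about equally far along at the transition state of the oxazol-2-yl member. It can also be put to the methoxycarbonyloxy partner: at the transition state of the methoxycarbonyloxy member, N9-C2 and C7-C5 are about equally far along.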